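`CC(C)/[CH:6]=[S+:4]/[O-:7].C1CC1[CH:9]=[CH2:3]>>CC(C)[C@@H:6]1[S:4][O:7][C@H:9](C2CC2)[CH2:3]1`

`CC(C)/[CH:6]=[S+:4]/[O-:7].c1coc([CH:9]=[CH2:3])c1>>CC(C)[C@@H:6]1[S:4][O:7][C@H:9](c2ccco2)[CH2:3]1`

One class holds both reactions shown: taken from left to right as drawn, either one is a 1,3-dipolar cycloaddition of a sulfine (a thiocarbonyl oxide) to an alkene.

The single change between the two structures is the group on C9: the cyclopropyl member carries a cyclopropyl ring there, the 2-furyl member a 2-furyl ring. On the left-hand side of each reaction stand two molecules. One is the sulfine: C6 bears an isopropyl group and a hydrogen and is double-bonded to S4, which carries a positive charge, and S4 is joined to O7, which carries a negative charge. The other is a terminal alkene, with C9 double-bonded to the methylene end C3. On the right-hand side stands one uncharged molecule, built on a ring of five atoms that runs C6, S4, O7, C9, C3. That side has two new bonds, C6-C3 and O7-C9. Neither reaction breaks a bond outright: C6-S4 drops to a single bond, and C3-C9 drops to a single bond. In both members the changed group sits directly on C9, an atom whose bonds change: on the left-hand side it is on an alkene carbon, and on the right-hand side on the ring carbon that carries the new bond to O7.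

Structures are not part of the comparison: reactants and products are those optimised at B3LYP-D3(BJ)/def2-SVP for both levels; one definition serves both members: right-hand side less left-hand side, taken between the separate, relaxed molecules of the two sides; lower means further towards the negative; at 1.0 kcal/mol or less apart, two reaction energies are too close to call; only the level changes; the reaction energies stay electronic and in the gas phase. At B3LYP-D3(BJ)/def2-SVP the cyclopropyl member shows a reaction energy of -45.9 kcal/mol, the 2-furyl member one of -39.5 kcal/mol; the cyclopropyl member's reaction energy is the lower of the two, by 6.4 kcal/mol. At ωB97M-V/def2-TZVP, -37.3 kcal/mol is computed as the reaction energy of the cyclopropyl member, -32.8 kcal/mol as that of the 2-furyl member; the two differ by 4.5 kcal/mol, with the cyclopropyl member the lower. Run the 2-furyl member's reaction forwards and the cyclopropyl member's backwards, on paper: the energy of that exchange is the 2-furyl member's reaction energy less the cyclopropyl member's. The shifts from B3LYP-D3(BJ)/def2-SVP to ωB97M-V/def2-TZVP are +8.6 kcal/mol (the cyclopropyl member) and +6.7 kcal/mol (the 2-furyl member): the difference goes from +6.4 kcal/mol to +4.5 kcal/mol, a change of 1.9 kcal/mol. The count for this class covers 495 pairs built from 378 reactions: this change of level shifts a reaction energy by 8.2 kcal/mol and the difference within a pair by 0.8 kcal/mol, median sizes; in eight pairs out of ten the difference changes by at most 1.7 kcal/mol; ranking is possible at B3LYP-D3(BJ)/def2-SVP for 384 pairs: at ωB97M-V/def2-TZVP the ranking comes out the same in 328, opposite in 3, too close to call in 53; this pair was itself counted for the class. In the case of one more pair from this class, take the difference at ωB97M-V/def2-TZVP to be its value at B3LYP-D3(BJ)/def2-SVP: within 1.7 kcal/mol of that value eight times out of ten; the ranking is kept in 328 of 384 ranked pairs; a difference changes by 0.8 kcal/mol in the median, a reaction energy on its own shifts by 8.2 kcal/mol: at least twice as much; whether either level is right in itself, these counts do not say. In this pair the difference changes by 1.9 kcal/mol, outside the rule's 1.7 kcal/mol; and the cyclopropyl member keeps the lower reaction energy from B3LYP-D3(BJ)/def2-SVP to ωB97M-V/def2-TZVP.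

How often such an estimate holds was counted on some computed cases of the class; for further cases it may hold less often.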